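The forecaster thought of the trifluoromethyl group as soon as it saw `C1CC1[N+:5](=[CH2:8])[O-:4].C/[CH:9]=[CH:1]/C(F)(F)F>>C[C@H:9]1[O:4][N:5](C2CC2)[CH2:8][C@@H:1]1C(F)(F)F`. As drawn, from left to right, this step is a 1,3-dipolar cycloaddition of a nitrone to an alkene. Partner A is `[CH2:8]=[N+:5]([O-:4])C1CC1`, which bears O4, N5 and C8, and partner B is `C/[CH:9]=[CH:1]/C(F)(F)F`, which bears C1 and C9. The drawing settles the connections. N5 carries the cyclopropyl group and stands between O4 and the methylene end, C8. C1 carries the trifluoromethyl group and C9 carries the methyl group. Two bonds form, C8-C1 and O4-C9, and they close the five-membered ring of `C[C@H:9]1[O:4][N:5](C2CC2)[CH2:8][C@@H:1]1C(F)(F)F`. C8-N5 drops to a single bond, and C1-C9 drops to a single bond.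

What could be inferred from this drawing alone? The forecaster reasoned that the trifluoromethyl group would make the alkene electron-poor. The forecaster mistook C8 for the more nucleophilic end of partner A, which in a nitrone is the oxygen, and judged C1 to be the better acceptor, though that is probably C9. The forecaster expected C8-C1 to be the shorter of the two forming distances at the transition state and O4-C9 the longer. The methyl group on C9 should add to that difference. The forecaster reasoned that the electron-poor alkene would ease the barrier, but that a trifluoromethyl group would activate less than a conjugating acceptor. The forecaster assumed a fairly exothermic step and pictured a central transition state.

What has to be known first is where the reacting ends stand at the saddle point. The carbon-carbon contact is the one to check at the outset. The optimised structure has C8-C1 measuring 2.23 Å at the transition state. The forecast of 2.20 Å for C8-C1 turned out 0.03 Å too short, which counts as a hit. The oxygen end needs the same check. Here the calculation finds O4-C9 measuring 2.06 Å. The forecast of 2.40 Å for O4-C9 turned out 0.34 Å too long. What are these distances to be read against? The closed ring supplies C8-C1 measuring 1.54 Å at the product end of the path and O4-C9 measuring 1.44 Å.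

A sceptic wants a second measure of bonding. A definition comes in here: bond orders are Wiberg bond orders in the IAO basis and charges are IAO charges, at B3LYP-D3(BJ)/def2-SVP. How much bonding exists across the two gaps? The saddle point shows C8-C1 with a bond order of 0.36 at the transition state and O4-C9 with a bond order of 0.37. Among the bonds already present, the same structure has C8-N5 with a bond order of 1.39, C1-C9 with a bond order of 1.46 and N5-O4 with a bond order of 1.20. Does the path pause anywhere between the two ends? The path has a single stage, and along the path O4-C9 and C8-C1 change together. What share of the journey is done at the saddle point? C8-C1 has covered 37% of the way to its product bond order at the transition state, and O4-C9 has covered 39% of the way to its product bond order. The two forming bonds have made 38% of their change in bond order on average. The blind forecast that the transition state would be central does not hold: the saddle point is early.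

Electrons come next. Which pair of frontier orbitals stands closer? The gap from the HOMO of partner A to the LUMO of partner B at B3LYP-D3(BJ)/def2-SVP, 5.5 eV, is smaller than the gap from the HOMO of partner B to the LUMO of partner A at B3LYP-D3(BJ)/def2-SVP, 7.1 eV. And has charge crossed between the partners by the saddle point? Partner A has given up 0.05 e of charge at the transition state, and partner B has taken up 0.05 e of charge at the transition state.

Energies need a convention before they mean anything: unless the sentence names something else, read every energy as electronic energy at M06-2X/def2-TZVP on geometries from B3LYP-D3(BJ)/def2-SVP in the gas phase and every barrier as measured from the complex of the two partners. This step's numbers are for its endo transition state, which lies above the exo one. Endo and exo go by the alkene's methyl group here, and not by its trifluoromethyl group. The optimisation itself yields a barrier of 14.3 kcal/mol at B3LYP-D3(BJ)/def2-SVP in the gas phase, in electronic energy, above the complex of the two partners. What does reshaping the partners cost, and what do they get back from each other? The 17.5 kcal/mol of electronic energy to distort partner A, the 11.2 kcal/mol of electronic energy to distort partner B and the electronic interaction energy of -20.4 kcal/mol between them add up to the barrier of 8.3 kcal/mol in electronic energy above the separated molecules at B3LYP-D3(BJ)/def2-SVP in the gas phase. The depth of the complex is no sharp number here: in a double-zeta basis close partners borrow each other's basis functions, and that lowers both the complex and the transition state by a few kcal/mol against the separated molecules. Does a continuum around the molecules alter that count? The barrier, counted from the separated molecules, rises by 1.5 kcal/mol on the way from the gas phase into the SMD (solvation model based on density) continuum model of acetonitrile, at B3LYP-D3(BJ)/def2-SVP, in electronic energy. The barrier, counted from the separated molecules, rises by 1.3 kcal/mol on the way from the gas phase into the SMD (solvation model based on density) continuum model of toluene, at B3LYP-D3(BJ)/def2-SVP, in electronic energy. How do the two ends of the path compare? The minima are separated by a reaction energy of -27.6 kcal/mol at M06-2X/def2-TZVP//B3LYP-D3(BJ)/def2-SVP in the gas phase, in electronic energy, between the minima at the two ends of the path.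

The remaining question is how high the saddle point stands. The answer from the calculation is a barrier of 17.6 kcal/mol at M06-2X/def2-TZVP//B3LYP-D3(BJ)/def2-SVP in the gas phase, in electronic energy, above the complex of the two partners. The blind forecast of 15.5 kcal/mol for the barrier in electronic energy above the complex of the two partners at M06-2X/def2-TZVP//B3LYP-D3(BJ)/def2-SVP in the gas phase turned out 2.1 kcal/mol too low.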